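`CC(=O)[C:9](=[O:8])[C@@H:1](C)[Si:4](C)(C)C`

Si4-O8 has to be made and Si4-C1 has to be broken: these are the two bonds to keep your eye on in `CC(=O)[C:9](=[O:8])[C@@H:1](C)[Si:4](C)(C)C>>CC(=O)/[C:9]([O:8][Si:4](C)(C)C)=[CH:1]\C`. The step drawn here, read from left to right, is a 1,3-shift of a silyl group from carbon to oxygen. What are you looking at on the left? A diketone with two adjacent carbonyl groups. C9, double-bonded to O8, is bonded to an acetyl group and to C1. And what sits at C1? It is a stereocentre, and it bears one hydrogen, one methyl group and Si4. Si4 carries three methyl groups, and together with them it forms a trimethylsilyl group. What do you find on the right? A silyl enol ether, with the acetyl group on its oxygen-bearing carbon C9. The trimethylsilyl group is now bonded to O8 through the new bond Si4-O8, and Si4-C1 is gone. C9-O8 drops to a single bond. C1-C9 rises to a double bond. What is left at C1? One hydrogen and one methyl group, besides C9, and C1 is no longer a stereocentre. O8 now has two single bonds, one to C9 and one to Si4. All energies are electronic energies in the gas phase; reaction energies are differences between the reactant and the product, each at its lowest located minimum; the geometries come from B3LYP-D3(BJ)/def2-SVP and stay the same at both levels. This step's reaction energy reads -13.6 kcal/mol at M06-2X/def2-TZVP and -11.1 kcal/mol at ωB97M-V/def2-TZVP; the shift is +2.5 kcal/mol. Among the 203 steps counted for this class, shifts run from +2.5 kcal/mol to +3.4 kcal/mol in eight cases of ten, with a median of +2.9 kcal/mol; among those counted, this step lies at the lower end of that span. With a further step of this class in hand, the estimate of the reaction energy at ωB97M-V/def2-TZVP is the value at M06-2X/def2-TZVP plus 2.9 kcal/mol, give or take 0.5 kcal/mol, that span's farthest reach from its median; what the margin covers is the shift's spread among the counted steps, not the error of either level. This step by the rule: -13.6 kcal/mol plus 2.9 kcal/mol comes to -10.7 kcal/mol; at ωB97M-V/def2-TZVP the calculation gives -11.1 kcal/mol, a gap of 0.4 kcal/mol, inside the margin.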